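I start with what the forecaster could see: two drawn molecules, the list of bonds that change, and the question. It saw no number, no optimised structure, no energy. I put myself in the same seat before I look at anything else.

The structures come before everything. Partner A is `[CH2:6]=[N+:7]([O-:1])CC`, which bears O1, C6 and N7, and partner B is `[CH:2]#[C:8]OC`, which bears C2 and C8. The whole step is `CC[N+:7](=[CH2:6])[O-:1].CO[C:8]#[CH:2]>>CC[N:7]1[CH2:6][C:8](OC)=[CH:2][O:1]1`. In partner A, N7 carries a formal positive charge and an ethyl group. O1 carries the formal negative charge. C6 is a methylene end, double-bonded to N7. In partner B, C8 bears the methoxy group and C2 bears a hydrogen. C6-C8 forms. O1-C2 forms. The product is a ring of five atoms as drawn, with N7 and O1 side by side in it.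

Now the forecaster's reasoning. The forecaster reasoned that the methoxy group pushes electron density onto C2, and it reasoned that C8 is thereby left as the electrophilic end of the triple bond. In the forecaster's view C6 was the electrophilic end of partner A and O1 the nucleophilic one. The forecaster concluded that the pairing joins like ends, so neither new bond should get a head start. It therefore expected the two new bonds to be alike in length at the saddle point. The carbon-carbon contact was expected to be the slightly longer of the two, and the forecaster thought the oxygen-carbon contact would be somewhat more advanced. The mismatch of the ends should push the barrier up, the forecaster argued. The unsubstituted C6 and the small linear alkyne should keep it from going very high. Counting from the complex should add some weak association that must be overcome. The forecaster pictured a ring about midway closed and an alkyne that would be bending, so it expected a central transition state.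

That is the whole forecast. I commit to it and turn to the calculation.

Geometry comes ahead of energy. The reacting atoms form a ring of five atoms at the saddle point, and the path has a single stage. I take the carbon-carbon contact. The optimised structure has C6-C8 at 2.11 Å at the transition state. On this distance, the forecast of 2.25 Å for C6-C8 is 0.14 Å longer than the calculated value and counts as a hit. For scale I note C6-C8 at 1.50 Å at the product end of the path.

Next the oxygen-carbon contact. At the saddle point I find O1-C2 at 2.25 Å at the transition state. The forecast of 2.15 Å for O1-C2 is 0.10 Å shorter than the calculated value and counts as a hit. The path ends with O1-C2 at 1.37 Å at the product end of the path.

Now the energy. I need a convention before I name any value: barriers are counted from the complex of the two partners; unless something else is named they are given in electronic energy, in the gas phase, at ωB97M-V/def2-TZVP//B3LYP-D3(BJ)/def2-SVP. What does the climb cost? The calculation gives a 19.3 kcal/mol barrier in electronic energy above the complex of the two partners at ωB97M-V/def2-TZVP//B3LYP-D3(BJ)/def2-SVP in the gas phase. As for the height, the blind forecast of 18.0 kcal/mol for the barrier in electronic energy above the complex of the two partners at ωB97M-V/def2-TZVP//B3LYP-D3(BJ)/def2-SVP in the gas phase lies 1.3 kcal/mol under the calculated value and counts as a hit. On the other side of the saddle point lies a reaction energy of -48.1 kcal/mol in electronic energy between the minima at the two ends of the path at ωB97M-V/def2-TZVP//B3LYP-D3(BJ)/def2-SVP in the gas phase.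

One question is left. Where along the way does the saddle point sit? Lengths alone do not tell me that, and I want bond orders. A definition is due here: by bond order is meant the Wiberg bond order in the IAO basis, by charge the IAO charge, at B3LYP-D3(BJ)/def2-SVP. For the carbon-carbon contact, C6-C8 has covered 36% of the way to its product bond order at the transition state. For the oxygen-carbon contact, O1-C2 has covered 26% of the way to its product bond order. The forecaster's guess that C6-C8 would be the longer contact and O1-C2 the more advanced does not hold: C6-C8 is shorter and further along. Over both, the two forming bonds have made 31% of their change in bond order on average. The triple bond of partner B appears as C8-C2 with a bond order of 2.40. Concerning the place of the saddle point, the blind forecast that the transition state would be central does not hold: this is an early transition state.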